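Both reactions start from the same partner, `[O:6]=[C:3]=[CH:4][C:7](=[O:10])C(F)(F)F`. In it a trifluoromethyl group stands on C7, which also carries O10 and is bonded to C4; C4 is bonded to C3, and C3 carries O6. The other partner is an aldehyde, and only here do the two reactions part ways: `[O:8]=[CH:9]C1CCC1` has a cyclobutyl group on C9, and `C[Si](C)(C)C[CH:9]=[O:8]` has a (trimethylsilyl)methyl group on that same carbon, with the silicon atom one carbon away from C9. Drawn for the cyclobutyl member, the reaction is `FC(F)(F)[C:7]([CH:4]=[C:3]=[O:6])=[O:10].C1CC([CH:9]=[O:8])C1>>FC(F)(F)[C:7]1=[CH:4][C:3](=[O:6])[O:8][C@H:9](C2CCC2)[O:10]1`. Two bonds form: O10-C9 and C3-O8. They close a ring of C7, C4, C3, O8, C9 and O10. Along the way C7-C4 rises to a double bond, while O10-C7, C4-C3 and C9-O8 each drop to a single bond. The group that varies therefore sits directly on an atom that gains a bond, and the oxygen of the other new bond is the neighbour of that atom.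

What does the exchange of one group for the other do to the barrier? Does it reach the bond at C9 alone, or also the bond at the far side of the ring? And does it touch the end point of the step?

For the energies, barriers are counted from the separated molecules; unless something else is named they are given in electronic energy, in the gas phase, at ωB97M-V/def2-TZVP//B3LYP-D3(BJ)/def2-SVP. Between the two members, going from the cyclobutyl member to the (trimethylsilyl)methyl member lowers the barrier in electronic energy above the separated molecules at ωB97M-V/def2-TZVP//B3LYP-D3(BJ)/def2-SVP in the gas phase by 1.4 kcal/mol, from 1.7 kcal/mol to 0.3 kcal/mol.

Now the two transition states, where bond orders are Wiberg bond orders in the IAO basis and charges are IAO charges, at B3LYP-D3(BJ)/def2-SVP. The bond to ask about at once is the one on the carbon that bears the varied group: O10-C9 at the transition state of the cyclobutyl member, 2.35 Å, is shorter than that bond at the transition state of the (trimethylsilyl)methyl member, 2.50 Å. Each member can then be read on its own. In the cyclobutyl member, O10-C9 at the transition state of the cyclobutyl member, 2.35 Å, is longer than C3-O8, 2.01 Å. Turning to the other member, O10-C9 at the transition state of the (trimethylsilyl)methyl member, 2.50 Å, is longer than C3-O8, 2.03 Å, and at the transition state of the (trimethylsilyl)methyl member, C3-O8 is further along than O10-C9. For the remaining bond and the reacting atoms, the two members are about the same in the C3-O8 distance, the charge on O10, the charge on C3, the charge on C9 and the charge on O8, all at the transition state. As for the place of the saddle point on the path, the transition state is early in both members.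

On the product side, the reaction energy in electronic energy between the separate, relaxed molecules of the two sides at ωB97M-V/def2-TZVP//B3LYP-D3(BJ)/def2-SVP in the gas phase for the cyclobutyl member, -30.3 kcal/mol, and that for the (trimethylsilyl)methyl member, -29.4 kcal/mol, are about the same. The geometries carry energies of their own: the barrier in electronic energy above the separated molecules at B3LYP-D3(BJ)/def2-SVP in the gas phase for the (trimethylsilyl)methyl member, -5.5 kcal/mol, is lower than that for the cyclobutyl member, -4.2 kcal/mol.

Does the barrier go along with a bond length at the transition state in this pair?

In this pair the lower barrier in electronic energy above the separated molecules at ωB97M-V/def2-TZVP//B3LYP-D3(BJ)/def2-SVP in the gas phase goes with the longer O10-C9 distance at the transition state.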